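Read off `[H]/[N:5]=[CH:4]/[CH:3](N)[C:8](C)(O)[NH2:2]>>[H]/[N:2]=[C:8](/C)O.N/[CH:3]=[CH:4]\[NH2:5]`: C8 bears a methyl group, a hydroxyl group and the amino nitrogen N2, and its neighbour C3 bears an amino group and one hydrogen. A hydrogen-nitrogen bond forms, a carbon-carbon bond breaks, a hydrogen-nitrogen bond breaks, a carbon-carbon single bond becomes a double bond, a carbon-nitrogen single bond becomes a double bond and a carbon-nitrogen double bond becomes a single bond: this step and the other members of its class, steps that start from one molecule, taken from a public data set and computed anew, share this pattern of bonds. In the steps of one class the same bonds change and the same ones share an atom; the members have at most 10 non-hydrogen atoms. The reactant `[H]/[N:5]=[CH:4]/[CH:3](N)[C:8](C)([NH2:2])O` is one open chain. Its other end is an imine: C4 bears one hydrogen and is joined to N5 by a double bond, and N5 bears one hydrogen. C3 is bonded to both C4 and C8, and N2 bears two hydrogens, one of them H2. H2 passes from N2 to N5: N2-H2 breaks and N5-H2 forms. C8-C3 breaks, which cuts the chain into two molecules. At the saddle point the reacting atoms N5, C4, C3, C8, N2 and H2 form a ring of six atoms. On one side C8-N2 rises to a double bond, giving the imidic acid `[H]/[N:2]=[C:8](/C)O`, whose N2 now bears one hydrogen. On the other side C4-C3 rises to a double bond and N5-C4 drops to a single bond, giving the diaminoethene `N/[CH:3]=[CH:4]\[NH2:5]`, whose N5 now bears two hydrogens. Counted from the minimum at the reactant end of the path: electronic energies, gas phase, geometries from B3LYP-D3(BJ)/def2-SVP throughout. This step's barrier is 22.8 kcal/mol at B3LYP/def2-SVP and 21.9 kcal/mol at B3LYP-D3(BJ)/def2-SVP: it moves by -0.9 kcal/mol. Eight of ten of the 46 steps of its class computed alike show a move between -1.4 kcal/mol and -0.2 kcal/mol, with a median of -0.7 kcal/mol: this step lies inside that span. With the median of the class added, the barrier at B3LYP/def2-SVP met the one at B3LYP-D3(BJ)/def2-SVP within 0.7 kcal/mol in eight of ten or more of the counted steps; the same sum and allowance serve for a next step computed alike. Taken as it is, this step's barrier at B3LYP/def2-SVP misses the one at B3LYP-D3(BJ)/def2-SVP by 0.9 kcal/mol; the class's median added gives a sum of 22.1 kcal/mol, 0.2 kcal/mol away: within the allowance. The 46 steps counted include this step. With the geometries unchanged, a better level, ωB97M-V/def2-TZVP, gives this step a barrier of 33.6 kcal/mol.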